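Bonds to account for in `C[N:2]([CH2:7][CH:3]=[CH2:9])[C:4](C(F)(F)C(F)(F)F)=[CH2:6]>>C/[N:2]=[C:4](/C(F)(F)C(F)(F)F)[CH2:6][CH2:9][CH:3]=[CH2:7]`: C6-C9 has to form and N2-C7 has to break. As drawn, from left to right, this step is a Claisen-type [3,3]-sigmatropic rearrangement of an allyl vinyl or allyl aryl ether, sulfide or amine.

Reading the left side: the reactant is an open-chain tertiary amine, and N2 holds three carbon groups. One is a plain methyl. One is the allyl arm, C7, C3 and C9 in a row, with C7 the methylene bonded to nitrogen, C3 the middle carbon with one hydrogen, and C9 the methylene end of the double bond. The third is the vinyl arm: C4 is bonded to N2 and doubly bonded to C6, which is a methylene end as well. The one real decoration sits on C4, a pentafluoroethyl group, attached through its difluorinated carbon, with a trifluoromethyl group beyond that. So C4 carries no hydrogen. Around the reacting atoms, then: N2 bears the methyl, C4 bears the fluorinated chain, and C3, C6, C7 and C9 bear only hydrogens beyond their chain bonds.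

Reading the right side: the product is an imine. N2 keeps its methyl and is doubly bonded to C4, and C4 keeps the pentafluoroethyl group. The carbons C6, C9, C3 and C7 now make one unbranched chain on C4, and it ends in a terminal alkene between C3 and C7.

Walking the bonds around: C6-C9 is the new bond, and it joins the two methylene ends. N2-C7 is lost, so the allyl arm leaves nitrogen and ends up on carbon. C4-N2 rises to a double bond. C7-C3 rises to a double bond. C6-C4 drops to a single bond. C3-C9 drops to a single bond. Tally of the drawn double bonds: the reactant has two between carbons, the product has one between carbons and one between carbon and nitrogen. All six changes belong to the same step. At the saddle point the reacting atoms C6, C4, N2, C7, C3 and C9 form a ring of six atoms, a chair. The methyl on N2 and the pentafluoroethyl group on C4 are substituents on that ring.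

Counted from the minimum at the reactant end of the path, the energies are electronic, at B3LYP-D3(BJ)/def2-SVP in the gas phase; how far a bond has come is measured by the share made of its change in Wiberg bond order from end to end of the path. 31.9 kcal/mol up to the saddle point, -7.1 kcal/mol from end to end of the path. The saddle point in numbers: C6-C9 2.20 Å (bond order 0.40) and N2-C7 2.00 Å (bond order 0.46). On the mean the two forming and breaking bonds have come 46% of their way at the saddle point; the 2,117 steps of its class computed alike show a median of 44%, eight of ten between 37% and 54%: this step lies inside that span. Cut in two at their median reaction energy, -16.3 kcal/mol, these steps part so: the more downhill half has its saddle points at a median of 41%, the other half at 46%: in this class the bonds have come less far at the saddle points of the more downhill steps; this step is of the less downhill half. Three classes computed alike, in the order of their median reaction energies, each with that median and with the median of how far the bonds have come at its saddle points: a 1,3-dipolar cycloaddition of an azimine to an alkyne, 158 steps: -51.5 kcal/mol, 30%; this step's class, 2,117 steps: -16.3 kcal/mol, 44%; an electrocyclic ring opening of a cyclobutenone to a vinylketene, 632 steps: -1.5 kcal/mol, 59%. Eight of ten or more of the steps of this step's class keep within 10 points of its median; allow for as much on a next step of the class; less far the more downhill that next step is.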